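The azide `COC(=O)[N:9]=[N+:8]=[N-:3]` has a chain that runs N9, N8, N3. N9 carries an ester group, joined through its carbonyl carbon, and N3 at the far end carries nothing. The alkyne `COC(=O)C[C:2]#[CH:6]` also has two unlike ends: C2 bears a methylene arm that ends in a second ester group, and C6 bears only a hydrogen.

Which atoms can meet? One path is drawn `COC(=O)[N:9]=[N+:8]=[N-:3].COC(=O)C[C:2]#[CH:6]>>COC(=O)C[c:2]1[n:3][n:8][n:9](C(=O)OC)[cH:6]1`: N9-C6 forms and N3-C2 forms, and the product is `COC(=O)Cc1cn(C(=O)OC)nn1`. This is the substituted carbon at terminal nitrogen path. The rival is drawn `COC(=O)[N:9]=[N+:8]=[N-:3].COC(=O)C[C:2]#[CH:6]>>COC(=O)C[c:2]1[n:9](C(=O)OC)[n:8][n:3][cH:6]1`: N9-C2 forms and N3-C6 forms, and the product is `COC(=O)C[c:2]1[cH:6][n:3][n:8][n:9]1C(=O)OC`. This is the substituted carbon at substituted nitrogen path. Either product is a five-membered ring of three nitrogens and two carbons. On both paths C2 and C6 stay joined, now as neighbours in the ring, and N8 stays between N9 and N3. In the product of the rival path, the ester group on N9 and the arm on C2 stand on neighbouring ring atoms. In the other product, C6 and its hydrogen stand next to N9.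

What should the structures lead one to expect? The forecaster reasoned that the ester group on N9 would pull electron density out of the azide. It reasoned that the main interaction would run from the occupied pi system of the alkyne into the empty pi system of the azide. The forecaster reasoned that the arm on C2 would push density toward C6. The forecaster expected the larger orbital lobes on N9 and C6, mistakenly for N9, since an azide's empty pi orbital has its larger lobe on the terminal nitrogen, N3; from its mistaken premise it argued that matching the lobes would favour a bond between N9 and C6. The forecaster thought that the ester group on N9 and the arm on C2 would be forced together in the rival path. The forecaster expected that the substituted carbon at terminal nitrogen path would have the lower barrier, and it guessed a figure for the gap between the two barriers.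

The level is ωB97M-V/def2-TZVP//B3LYP-D3(BJ)/def2-SVP in the gas phase, the energies are given in electronic energy and a barrier is counted from the separated molecules, unless something else is named. On the barriers themselves, the blind forecast that the substituted carbon at terminal nitrogen path would have the lower barrier does not hold: the barrier in electronic energy above the separated molecules at ωB97M-V/def2-TZVP//B3LYP-D3(BJ)/def2-SVP in the gas phase on the substituted carbon at substituted nitrogen path, 17.6 kcal/mol, is lower than that on the substituted carbon at terminal nitrogen path, 20.7 kcal/mol. The blind forecast of 2.0 kcal/mol for the gap by which the substituted carbon at terminal nitrogen path would lie below the other, both barriers taken in electronic energy above the separated molecules at ωB97M-V/def2-TZVP//B3LYP-D3(BJ)/def2-SVP in the gas phase, came out 5.1 kcal/mol too large.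

How do the two transition states stand in energy? The barrier in electronic energy above the separated molecules at ωB97M-V/def2-TZVP//B3LYP-D3(BJ)/def2-SVP in the gas phase of the substituted carbon at terminal nitrogen path lies 3.1 kcal/mol above that of the substituted carbon at substituted nitrogen path. The substituted carbon at substituted nitrogen path is favoured over the substituted carbon at terminal nitrogen path, of the paths computed.

How far have the new bonds come at each transition state? Charges are IAO charges and bond orders are Wiberg bond orders in the IAO basis, at B3LYP-D3(BJ)/def2-SVP. N9-C6 stands at 22% of its change in bond order at the transition state of the substituted carbon at terminal nitrogen path, and N3-C2 stands at 23% of its change in bond order. At the transition state of the substituted carbon at terminal nitrogen path, N3-C2 and N9-C6 are about equally far along. For the rival path, the two new bonds read differently: N9-C2 stands at 20% of its change in bond order at the transition state of the substituted carbon at substituted nitrogen path, and N3-C6 stands at 26% of its change in bond order. The transition state is early in both paths.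

Where does the charge sit at these two transition states? For the atom that bears the ester group, the charge on N9 at the transition state of the substituted carbon at substituted nitrogen path, -0.23 e, and that at the transition state of the substituted carbon at terminal nitrogen path, -0.22 e, are about the same. The alkyne carbons on the terminal nitrogen path carry a charge of -0.04 e on C2 at the transition state of the substituted carbon at terminal nitrogen path and a charge of -0.16 e on C6. Those on the rival path carry a charge of 0.04 e on C2 at the transition state of the substituted carbon at substituted nitrogen path and a charge of -0.22 e on C6. The bare end of the azide shows a charge of -0.12 e on N3 at the transition state of the substituted carbon at terminal nitrogen path on the terminal nitrogen path, and the rival path shows a charge of -0.10 e on N3 at the transition state of the substituted carbon at substituted nitrogen path.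

What of the two rings once they have closed? The reaction energy in electronic energy between the separate, relaxed molecules of the two sides at ωB97M-V/def2-TZVP//B3LYP-D3(BJ)/def2-SVP in the gas phase on the substituted carbon at substituted nitrogen path, -69.6 kcal/mol, and that on the substituted carbon at terminal nitrogen path, -69.8 kcal/mol, are about the same.

One further pair of barriers remains to be set side by side. The barrier in electronic energy above the separated molecules at B3LYP-D3(BJ)/def2-SVP in the gas phase on the substituted carbon at terminal nitrogen path, 13.9 kcal/mol, is higher than that on the substituted carbon at substituted nitrogen path, 10.2 kcal/mol.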